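`CC(=O)[N-:4]/[N+:6](C)=[N:1]/C.c1cncc([C:8]#[CH:7])c1`

The ring in which the bonds change has five atoms, N4, N6, N1, C7 and C8, and it appears in the reaction `CC(=O)[N-:4]/[N+:6](C)=[N:1]/C.c1cncc([C:8]#[CH:7])c1>>CC(=O)[N:4]1[N:6](C)[N:1](C)[CH:7]=[C:8]1c1cccnc1`. The step drawn here, read from left to right, is a 1,3-dipolar cycloaddition of an azimine to an alkyne. The three nitrogens form a chain: N4 carries the acetyl group and a formal negative charge, N6 carries a methyl group and a formal positive charge, and N1 carries the second methyl group. In the alkyne, C7 bears the hydrogen and C8 bears the pyridine ring. Across the ring, the new bond N1-C7 closes on one side and the new bond N4-C8 closes on the other. N1-N6 drops to a single bond, and C7-C8 goes from a triple to a double bond. The drawn product holds a five-membered ring with all three nitrogens in it.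

How high is the saddle point of this step? What number stands for the barrier once the kind of energy changes? The level is ωB97M-V/def2-TZVP//B3LYP-D3(BJ)/def2-SVP in the gas phase and the energies are given in electronic energy, unless something else is named; a barrier is counted from the separated molecules. The starting value is a barrier of 14.5 kcal/mol in electronic energy above the separated molecules at ωB97M-V/def2-TZVP//B3LYP-D3(BJ)/def2-SVP in the gas phase. Zero-point energy comes next and brings a barrier of 15.5 kcal/mol in electronic energy with zero-point energy above the separated molecules at ωB97M-V/def2-TZVP//B3LYP-D3(BJ)/def2-SVP in the gas phase. The enthalpy of activation is the difference in enthalpy between the saddle point and the separated molecules. For this step, the calculation has a barrier of 15.1 kcal/mol in enthalpy above the separated molecules at ωB97M-V/def2-TZVP//B3LYP-D3(BJ)/def2-SVP in the gas phase. Going from electronic energy to enthalpy at B3LYP-D3(BJ)/def2-SVP in the gas phase moves the barrier, counted from the separated molecules, by 0.6 kcal/mol, which counts as about the same. Free energy is the next kind, and its harmonic treatment yields a barrier of 29.1 kcal/mol in free energy (harmonic, 1 atm) above the separated molecules at ωB97M-V/def2-TZVP//B3LYP-D3(BJ)/def2-SVP in the gas phase. Going from electronic energy to free energy (harmonic, 1 atm) at B3LYP-D3(BJ)/def2-SVP in the gas phase raises the barrier, counted from the separated molecules, by 14.6 kcal/mol. The low modes are the next choice, and their treatment after Grimme yields a barrier of 29.8 kcal/mol in free energy (low modes after Grimme, 1 atm) above the separated molecules at ωB97M-V/def2-TZVP//B3LYP-D3(BJ)/def2-SVP in the gas phase. Going from electronic energy to free energy (low modes after Grimme, 1 atm) at B3LYP-D3(BJ)/def2-SVP in the gas phase raises the barrier, counted from the separated molecules, by 15.3 kcal/mol. The standard state remains. On the molar scale, the harmonic treatment brings a barrier of 27.2 kcal/mol in free energy (harmonic, 1 M) above the separated molecules at ωB97M-V/def2-TZVP//B3LYP-D3(BJ)/def2-SVP in the gas phase. Going from electronic energy to free energy (harmonic, 1 M) at B3LYP-D3(BJ)/def2-SVP in the gas phase raises the barrier, counted from the separated molecules, by 12.7 kcal/mol. With the low modes after Grimme, the molar scale brings a barrier of 27.9 kcal/mol in free energy (low modes after Grimme, 1 M) above the separated molecules at ωB97M-V/def2-TZVP//B3LYP-D3(BJ)/def2-SVP in the gas phase. Going from electronic energy to free energy (low modes after Grimme, 1 M) at B3LYP-D3(BJ)/def2-SVP in the gas phase raises the barrier, counted from the separated molecules, by 13.4 kcal/mol.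

Where does the step lead? The path has a reaction energy of -51.4 kcal/mol in electronic energy between the minima at the two ends of the path at B3LYP-D3(BJ)/def2-SVP in the gas phase. The step shows a reaction energy of -52.3 kcal/mol in electronic energy between the minima at the two ends of the path at ωB97M-V/def2-TZVP//B3LYP-D3(BJ)/def2-SVP in the gas phase.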